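I begin with the drawing. Here is the step: `C[C:5]1=[CH:6][CH2:13][CH2:12][CH:4]=[C:3]1C=O.N#C/[CH:9]=[CH:7]\C#N>>C[c:5]1[cH:6][cH:13][cH:12][cH:4][c:3]1C=O.N#C[CH2:9][CH2:7]C#N`. The ring of the first molecule carries a methyl group on C5 and an aldehyde group on C3. C13 and C12 are the two methylene carbons of that ring, bonded to each other, with C6 bonded to C13 and C4 bonded to C12. So C5 and C3 each stand one atom away from a methylene carbon. H13 stands on C13 and H12 on C12. In the other molecule, C9 and C7 are joined by a double bond, and each bears one cyano group.

The step drawn here, read from left to right, is a transfer of two hydrogens from a dihydroarene to an alkene, drawn as one step.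

I count the bonds. H13-C13 and C12-H12 break. H13-C9 and H12-C7 form. That makes two bonds broken and two formed. C9-C7 drops to a single bond. The six-membered ring ends as a benzene ring.

Now the geometry. The saddle point and the minima on both sides were optimised at B3LYP-D3(BJ)/def2-SVP, and every other level here is a single point on those geometries. Three questions are open. What does each other level do to the barrier? How high is the barrier at each level? What reaction energy does each level give?

What follows is electronic energy at B3LYP-D3(BJ)/def2-SVP in the gas phase, with each barrier counted from the separated molecules, wherever nothing else is named.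

I take the shifts one level at a time. With B3LYP-D3(BJ)/def2-SVP as the reference, M06-2X/6-311+G(d,p)//B3LYP-D3(BJ)/def2-SVP gives a barrier, counted from the separated molecules, that is 8.1 kcal/mol higher, in electronic energy in the gas phase. I keep the same functional and change the basis set. With B3LYP-D3(BJ)/def2-SVP as the reference, M06-2X/6-31G(d)//B3LYP-D3(BJ)/def2-SVP gives a barrier, counted from the separated molecules, that is 8.0 kcal/mol higher, in electronic energy in the gas phase. Now I change to another level. With B3LYP-D3(BJ)/def2-SVP as the reference, ωB97M-V/def2-TZVP//B3LYP-D3(BJ)/def2-SVP gives a barrier, counted from the separated molecules, that is 10.9 kcal/mol higher, in electronic energy in the gas phase. One level remains. With B3LYP-D3(BJ)/def2-SVP as the reference, ωB97X-D/def2-SVP//B3LYP-D3(BJ)/def2-SVP gives a barrier, counted from the separated molecules, that is 4.8 kcal/mol higher, in electronic energy in the gas phase.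

Next I write down the barriers themselves, in the same order. With the saddle point and the minima on both sides kept as optimised at B3LYP-D3(BJ)/def2-SVP, the barrier in electronic energy above the separated molecules in the gas phase comes to 21.3 kcal/mol at B3LYP-D3(BJ)/def2-SVP, 29.4 kcal/mol at M06-2X/6-311+G(d,p), 29.3 kcal/mol at M06-2X/6-31G(d), 32.2 kcal/mol at ωB97M-V/def2-TZVP and 26.1 kcal/mol at ωB97X-D/def2-SVP.

Now the two ends of the step, the separated molecules on each side.

I start from a -38.2 kcal/mol reaction energy in electronic energy between the separate, relaxed molecules of the two sides at B3LYP-D3(BJ)/def2-SVP in the gas phase. The next entry is a -39.5 kcal/mol reaction energy in electronic energy between the separate, relaxed molecules of the two sides at M06-2X/6-311+G(d,p)//B3LYP-D3(BJ)/def2-SVP in the gas phase. Then I note a -39.6 kcal/mol reaction energy in electronic energy between the separate, relaxed molecules of the two sides at M06-2X/6-31G(d)//B3LYP-D3(BJ)/def2-SVP in the gas phase. After that I have a -38.8 kcal/mol reaction energy in electronic energy between the separate, relaxed molecules of the two sides at ωB97M-V/def2-TZVP//B3LYP-D3(BJ)/def2-SVP in the gas phase. The last entry is a -39.4 kcal/mol reaction energy in electronic energy between the separate, relaxed molecules of the two sides at ωB97X-D/def2-SVP//B3LYP-D3(BJ)/def2-SVP in the gas phase.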